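In `C/[N:9]=[C:1](\C)[O:4][c:2]1ccccc1C(=O)C(F)(F)F>>C[N:9]([C:1](C)=[O:4])[c:2]1ccccc1C(=O)C(F)(F)F`, C2-N9 forms and C2-O4 breaks. The step drawn here, read from left to right, is a Chapman rearrangement.

The reactant is an aryl imidate. Its C1 has three partners: a methyl group, the oxygen O4 and, through a double bond, the nitrogen N9. N9 bears one methyl group, and this methyl group and the one on C1 are drawn on the same side of that double bond. O4 links C1 to C2, which belongs to a benzene ring, a six-membered ring of carbons. The ring carbon next to C2 bears a trifluoroacetyl group, a ketone carbonyl with a trifluoromethyl group on it. The other four ring positions bear hydrogen. The trifluoroacetyl group has no bond on the list of changes as drawn; all of them lie among C1, C2, O4 and N9.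

C2 is the carbon that changes partner. C2-O4 breaks and C2-N9 forms in the same step, which takes the aryl ring from oxygen to nitrogen. O4-C1 rises to a double bond, and C1-N9 drops to a single bond. The product is a tertiary amide: N9 now bears three carbons, namely C1, C2 and its methyl group, and C1 is a carbonyl carbon with O4 as its carbonyl oxygen and its methyl group still in place.

On geometries from B3LYP-D3(BJ)/def2-SVP throughout: electronic energies in the gas phase, with barriers from the reactant at its lowest located minimum. From B3LYP-D3(BJ)/def2-SVP to ωB97M-V/def2-TZVP this step's barrier goes from 30.2 kcal/mol to 30.4 kcal/mol: by +0.2 kcal/mol. Of its class 102 steps are computed alike: for them that move has a median of +0.3 kcal/mol, and eight of ten lie between -0.8 kcal/mol and +1.2 kcal/mol: this step lies inside that span. A small median move, +0.3 kcal/mol: on a next step of this class computed alike allow for 1.1 kcal/mol around the barrier at B3LYP-D3(BJ)/def2-SVP with the median added: so near the sum came to the barrier at ωB97M-V/def2-TZVP in eight of ten or more of these steps. On this step itself 30.2 kcal/mol with the median added gives 30.5 kcal/mol, 0.1 kcal/mol from the 30.4 kcal/mol at ωB97M-V/def2-TZVP: within that allowance.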